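`CC(=O)O/[CH:3]=[CH:7]/[CH:4]=[CH2:5].C[C:6](c1ccccc1)=[S:2]>>CC(=O)O[C@H:3]1[CH:7]=[CH:4][CH2:5][S:2][C@:6]1(C)c1ccccc1`

`CC(=O)O/[CH:3]=[CH:7]/[CH:4]=[CH2:5].C[C:6](c1ccco1)=[S:2]>>CC(=O)O[C@@H:3]1[CH:7]=[CH:4][CH2:5][S:2][C@@:6]1(C)c1ccco1`

Taken from left to right as drawn, each of the two reactions is a hetero-Diels-Alder reaction of a diene with a thiocarbonyl compound.

The single change between the two reactions is the group on C6: a phenyl ring in the phenyl member, and a 2-furyl ring, joined through the carbon next to its oxygen, in the 2-furyl member. The left-hand side of each member holds two molecules. One, common to both members, is an open chain of four carbons, C3, C7, C4 and C5, with double bonds at C3-C7 and C4-C5 and an acetoxy group on C3. The other is a thiocarbonyl compound whose C6 carries a double bond to S2, a methyl group and the varied group. The right-hand side of each member holds one molecule, a six-membered ring of the atoms S2, C5, C4, C7, C3 and C6. Two bonds are new on that side: C3-C6 forms between the acetoxy-bearing end of the chain and the thiocarbonyl carbon, and C5-S2 forms between the methylene end of the chain and sulfur. No bond is gone altogether. C3-C7 drops to a single bond, C4-C5 drops to a single bond, C6-S2 drops to a single bond, and C7-C4 rises to a double bond. The varied group stands directly on C6, an atom whose bonds change: on the left-hand side on the thiocarbonyl carbon, on the right-hand side on the ring carbon bonded to S2 and C3.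

A reaction energy is, for both members, the difference between the separate, relaxed molecules of the two sides, left-hand side subtracted from right-hand side; lower means further towards the negative; at 1.0 kcal/mol or less apart, two reaction energies are too close to call; structures are not part of the comparison: reactants and products are the gas-phase ones in both media; only the medium changes; the reaction energies stay electronic and at B3LYP-D3(BJ)/def2-SVP.

Taken in the gas phase, the reaction energy is -32.4 kcal/mol in the phenyl member's case and -29.0 kcal/mol in the 2-furyl member's: a difference of 3.4 kcal/mol, and the phenyl member lies lower.

The phenyl member's reaction energy in a conductor-like polarizable continuum model of toluene amounts to -31.8 kcal/mol, the 2-furyl member's to -28.3 kcal/mol: the phenyl member is lower in reaction energy by 3.5 kcal/mol.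

Run the 2-furyl member's reaction forwards and the phenyl member's backwards, on paper: the energy of that exchange is the 2-furyl member's reaction energy less the phenyl member's.

The phenyl member's reaction energy shifts by +0.6 kcal/mol between the gas phase and the conductor-like model of toluene; the 2-furyl member's shifts by +0.7 kcal/mol; the difference reads +3.4 kcal/mol in the gas phase and +3.5 kcal/mol in the conductor-like model of toluene and so changes by 0.1 kcal/mol.

Within the class (32 counted pairs from 54 reactions), by size, reaction energies shift by 0.8 kcal/mol in the median and differences change by 0.1 kcal/mol; eight in ten differences change by no more than 0.3 kcal/mol; a lower member can be named in the gas phase in 26 pairs: in the conductor-like model of toluene the same member is lower in 26, the other in none, and the call is too close in none; this pair is one of the pairs counted for the class.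

On a further pair from this class, estimate the difference in the conductor-like model of toluene by the one in the gas phase; eight times out of ten the two lie within 0.3 kcal/mol; the ranking is kept in 26 of 26 ranked pairs; for a single reaction energy the median shift is 0.8 kcal/mol: at least twice a difference's 0.1 kcal/mol; the counts compare one setting with the other and give no verdict on the continuum model.

This pair's own difference changes by 0.1 kcal/mol between the two settings, within the rule's 0.3 kcal/mol; and the phenyl member keeps the lower reaction energy from the gas phase to the conductor-like model of toluene.

How often such an estimate holds was counted on some computed cases of the class; for further cases it may hold less often.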